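Look at the two molecules as drawn before you think about any energy. The first is `CC(C)(N)[N:6]=[C:5]=O`. Its isocyanate carbon C5 is doubly bonded to N6 on one side and to an oxygen on the other, and N6 hangs on a quaternary carbon that carries two methyl groups and an amino group. The second is `C=[CH:1]C`. Here C1 is the inner alkene carbon, bearing a methyl group, the terminal methylene end and the hydrogen H1.

What has to happen to reach `C=[C:1](C)[C:5](=O)[NH:6]C(C)(C)N`? Read it off the labels. C5-C1 forms, N6-H1 forms, C1-H1 breaks, and N6-C5 drops to a single bond. The alkene double bond is drawn unchanged, and the product is an amide with the propenyl group on its carbonyl carbon.

Which atoms take part at the saddle point? C1, C5, N6 and H1, and there the reacting atoms form a ring of four atoms.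

Now you need a convention before any energy is named: the level is B3LYP-D3(BJ)/def2-SVP in the gas phase and the energies are given in electronic energy, unless something else is named; a barrier is counted from the separated molecules. The saddle point and the minima on both sides were optimised at that level, and the other levels are single points on those structures.

How high is the barrier at each level? For this step, the barrier in electronic energy above the separated molecules in the gas phase, always with the saddle point and the minima on both sides as optimised at B3LYP-D3(BJ)/def2-SVP, comes to 56.1 kcal/mol at B3LYP-D3(BJ)/def2-SVP, 61.4 kcal/mol at M06-2X/def2-TZVP and 59.8 kcal/mol at ωB97M-V/def2-TZVP.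

How far does each of the other levels stand from the geometry's own? Take them in the same order. For this saddle point, in electronic energy in the gas phase, the change from B3LYP-D3(BJ)/def2-SVP to M06-2X/def2-TZVP//B3LYP-D3(BJ)/def2-SVP raises the barrier, counted from the separated molecules, by 5.3 kcal/mol. Then, in electronic energy in the gas phase, the change from B3LYP-D3(BJ)/def2-SVP to ωB97M-V/def2-TZVP//B3LYP-D3(BJ)/def2-SVP raises the barrier, counted from the separated molecules, by 3.7 kcal/mol.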